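One bond has to be made and one has to be broken in `C[BH-:1](C)[O+:9]=[C:7](C1CC1)C1CC1>>C[B:1](C)[O:9][CH:7](C1CC1)C1CC1`: H1-C7 forms and B1-H1 breaks. The step drawn here, read from left to right, is a hydride shift from boron to carbon in the Lewis adduct of a borane and a carbonyl compound.

Do the bookkeeping atom by atom, starting with the left-hand structure. B1 carries two methyl groups, H1 and O9, which makes four bonds at boron, and the drawing gives B1 a formal negative charge. O9 carries the formal positive charge and has a double bond to C7. C7 has no hydrogen on it in this structure. Besides O9, its partners are two cyclopropyl groups, one bond to each.

Each cyclopropyl group is a three-membered carbon ring, joined to the rest of the molecule through one ring carbon. Both rings appear intact on the right-hand side as well, and both methyl groups stay in place too.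

Now the right-hand structure. B1 has three bonds, to its two methyl groups and to O9, and it carries no formal charge. O9 has no formal charge either, and it now sits between B1 and C7 with a single bond to each. C7-O9 drops to a single bond. C7 now bears the former H1, O9 and the two cyclopropyl groups, so that carbon has four single bonds. B1-O9 is drawn as a single bond on both sides of the arrow.

Nothing comes in from outside and nothing leaves: one molecule goes in and one molecule comes out, and every change in the drawing takes place among B1, H1, C7 and O9. H1 starts on boron and ends on carbon, while O9 stays attached to both B1 and C7 throughout the drawing. The formal charges on B1 and O9 are gone on the right-hand side.

For a chemist reading this step, the question is how far H1-C7 and B1-H1 have come at the saddle point.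

Energies are electronic, at B3LYP-D3(BJ)/def2-SVP in the gas phase, counted from the minimum at the reactant end of the path; how far a bond has come means the share made of its change in Wiberg bond order between the path's two ends. This step's barrier is 15.6 kcal/mol and its reaction energy -32.6 kcal/mol. The saddle point has H1-C7 at 1.87 Å (bond order 0.13) and B1-H1 at 1.27 Å (bond order 0.75). On the mean the two forming and breaking bonds have come 17% of their way at the saddle point; the 85 steps of its class computed alike show a median of 10%, eight of ten between 4% and 14%: this step lies over the upper end of that span. Halved at the median of their reaction energies, -37.5 kcal/mol, these steps show a median of 12% at the saddle points of the more downhill half and of 10% in the other half: 2 points apart, the more downhill half the further along, but step by step the tie is weak (a correlation of -0.16 between reaction energy and progress; short of -0.50): in this class the two halves do not part clearly; this step is of the less downhill half. Taken class by class, 116 classes computed alike: the classes' saddle points lie at a median of 27% in the third with the most downhill median reaction energies (-107.7 kcal/mol to -31.9 kcal/mol), 40% in the middle third, 51% in the third at the uphill end (-6.0 kcal/mol to +37.8 kcal/mol); this step's class, at -37.5 kcal/mol, belongs to the first third; for related steps textbooks know this direction, the more downhill the earlier the saddle point, as the Hammond postulate; inside this step's own class, as said, the halves do not show it. In this step's class the bonds have come within 6 points of the class's median in eight of ten or more of the steps: so much to allow for on a next step of the class.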